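I start from what the forecaster had to work with. It saw the structures, the bonds that change, the level and the medium. It saw no number of the calculation.

The reactant is `C[N:7]([C:1](N)=O)[C:4](=O)[OH:6]`. N7 carries a methyl group and two carbonyl carbons, C1 and C4. C1 bears an amino group. C4 bears the hydroxyl oxygen O6. The products are `C[N:7]=[C:4]=O` and `N[C:1](=O)[OH:6]`. I read off the changes. C1-O6 forms. N7-C1 breaks. C4-O6 breaks. The atoms C1, N7, C4 and O6 close a ring of four.

Now the forecast. The forecaster pictured O6 swinging over to C1 while the two old bonds gave way in one motion. It reasoned that a shift through four atoms should be costly, since the angles would be cramped. It also thought that the amide character of N7-C1 would have to be given up while the new bond to oxygen was still weak. Against that, the forecaster argued that O6 should already lie within reach of C1. It thought that the growing isocyanate unit on N7 and C4 would make up for what the nitrogen gave up. It mistakenly expected the amino group on C1 to help the attack of the oxygen by donation, which in fact makes C1 less electrophilic. The forecaster concluded that these helps should keep the barrier away from the extreme. For the geometry, the forecaster held that making and breaking would advance evenly. It expected C1-O6 to be partly made and N7-C1 to be stretched past a normal amide bond. It therefore guessed a transition state in the middle of the path.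

I turn to the calculation, geometry before energy. The saddle point shows C1-O6 at 1.60 Å and N7-C1 at 1.77 Å and C4-O6 at 1.89 Å at the transition state. For reference, the calculation gives N7-C1 at 1.44 Å at the reactant end of the path and C4-O6 at 1.36 Å. I need a convention for the next numbers: by bond order is meant the Wiberg bond order in the IAO basis, by charge the IAO charge, at B3LYP-D3(BJ)/def2-SVP. The calculation then gives a bond order of 0.62 for C1-O6 at the transition state and a bond order of 0.47 for N7-C1. On progress, the three forming and breaking bonds have made 59% of their change in bond order on average. As for the course of the path, the path runs in one stage.

Now the energy, and its convention: what follows is electronic energy at ωB97M-V/def2-TZVP on geometries from B3LYP-D3(BJ)/def2-SVP in the gas phase wherever nothing else is named, with each barrier counted from the minimum at the reactant end of the path. The calculation gives a barrier of 64.4 kcal/mol in electronic energy above the minimum at the reactant end of the path at ωB97M-V/def2-TZVP//B3LYP-D3(BJ)/def2-SVP in the gas phase. Across the levels, the same saddle point gives a barrier in electronic energy above the minimum at the reactant end of the path in the gas phase of 65.0 kcal/mol at B3LYP-D3(BJ)/def2-SVP, 67.0 kcal/mol at M06-2X/def2-TZVP and 64.4 kcal/mol at ωB97M-V/def2-TZVP.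

I take the verdicts one by one. On the height: the blind forecast of 36.0 kcal/mol for the barrier in electronic energy above the minimum at the reactant end of the path at ωB97M-V/def2-TZVP//B3LYP-D3(BJ)/def2-SVP in the gas phase came out 28.4 kcal/mol too low. On the new bond: the blind forecast of 1.85 Å for C1-O6 at the transition state came out 0.25 Å too long. On the bond to nitrogen: the forecast of 1.75 Å for N7-C1 came out 0.02 Å too short, which counts as a hit. On the place of the saddle point: the blind forecast that the transition state would be central holds: the transition state is central.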